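`[CH:1]#[N+:9][CH2-:3].COC[N:8]=[C:5](C)C`

Two bonds have to be made, C1-C5 and C3-N8, in `[CH:1]#[N+:9][CH2-:3].COC[N:8]=[C:5](C)C>>COC[N:8]1[CH2:3][N:9]=[CH:1][C:5]1(C)C`. As drawn, from left to right, this step is a 1,3-dipolar cycloaddition of a nitrile ylide to an imine.

What is the ylide? It is a chain of three heavy atoms: C1 carries one hydrogen and a triple bond to N9, N9 carries the positive charge, and C3 is a methylene end with the negative charge. And the imine? N8 bears a methoxymethyl group and is double-bonded to C5, and C5 bears two methyl groups. Which end of the ylide goes to which end of the imine? C1 bonds to C5, and C3 bonds to N8. The C5-N8 bond drops to a single bond. What is new in the product? You now have a five-membered ring, closed by those two new bonds, and it holds no formal charges. C5 now bears C1, N8 and its two methyl groups, C3 stands between the two nitrogens, and C1 has a double bond to N9.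

In this class two molecules meet at the saddle point; level, geometries and harmonic frequencies: B3LYP-D3(BJ)/def2-SVP, gas phase; both barriers count from the separated molecules. To the electronic barrier is added the change in zero-point energy, the energy that a molecule's vibrations keep even at absolute zero. A correction of +2.2 kcal/mol leads from this step's barrier of 3.4 kcal/mol in electronic energy to 5.6 kcal/mol with zero-point energy. Over 30 counted steps of the class: a median correction of +1.7 kcal/mol, +1.3 kcal/mol to +2.0 kcal/mol for four in five; this step's correction lies over that range. To estimate a further step of this class, add 1.7 kcal/mol to its electronic barrier and expect to be within 0.4 kcal/mol, as for at least four in five counted steps. This step's own sum, 5.1 kcal/mol, misses the computed 5.6 kcal/mol by 0.5 kcal/mol: outside the margin.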